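Start at the reactant end of the path, where every bond still stands as drawn on the left of this scheme: `C[C:1]#[N+:7][CH2-:5].CC[C:6]#[C:2]C>>CC[C:6]1=[C:2](C)[C:1](C)=[N:7][CH2:5]1`.

The step drawn here, read from left to right, is a 1,3-dipolar cycloaddition of a nitrile ylide to an alkyne.

What do you have on the left? The nitrile ylide, `C[C:1]#[N+:7][CH2-:5]`, runs from C1 through N7 to C5. C1 carries a methyl group and is triple-bonded to N7, N7 carries the formal positive charge, and C5 is a methylene end with the formal negative charge. The alkyne, `CC[C:6]#[C:2]C`, has its triple bond between C2 and C6, with a methyl group on C2 and an ethyl group on C6.

What do you have on the right? The product, `CC[C:6]1=[C:2](C)[C:1](C)=[N:7][CH2:5]1`, holds a five-membered ring. Read the labels and you see which atoms make it up: C1, C2, C6, C5 and N7. Two bonds form, C1-C2 and C5-C6. Each end of the ylide chain takes one carbon of the alkyne. On the right, C2 and C6 are joined by a double bond, C1 and N7 as well, and the formal charges are gone. C1 still bears its methyl group, C2 its methyl group and C6 its ethyl group.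

You need two conventions for the walk along the path. As for the energies, the level is B3LYP-D3(BJ)/def2-SVP in the gas phase, the energies are given in electronic energy and a barrier is counted from the complex of the two partners, unless something else is named. As for the bonds, by bond order is meant the Wiberg bond order in the IAO basis.

Keep your eye on C1 and C2, and on C5 and C6. In the calculation, once 25% of the stretch of the path in which the bonds change lies behind, the electronic energy at B3LYP-D3(BJ)/def2-SVP in the gas phase has come to 14.5 kcal/mol above the complex of the two partners; C1-C2 measures 2.49 Å (bond order 0.17), C5-C6 measures 2.54 Å (0.17).

Where does the transition state lie? 28% of the stretch of the path in which the bonds change lies before the transition state. How high does it stand? You are looking at a barrier that comes to 14.7 kcal/mol in electronic energy above the complex of the two partners at B3LYP-D3(BJ)/def2-SVP in the gas phase. Beside it stands a barrier that comes to 15.8 kcal/mol in electronic energy above the complex of the two partners at ωB97M-V/def2-TZVP//B3LYP-D3(BJ)/def2-SVP in the gas phase. Is this transition state early or late? Early or late is judged here by the bond orders: on average the two forming bonds have come 19% of their way at the transition state (early under 40%, late over 60%), which makes it early; the place on the way, in per cent of the stretch, is a second measure. Along the path the bonds change in one stage.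

What do C1-C2 and C5-C6 look like at a point on the other side of the saddle? On the computed path, once 76% of the stretch of the path in which the bonds change lies behind, the electronic energy at B3LYP-D3(BJ)/def2-SVP in the gas phase has come to 27.6 kcal/mol below the complex of the two partners; C1-C2 measures 1.94 Å (bond order 0.79), C5-C6 measures 1.81 Å (0.85). At 76% of that stretch the path is not yet at its end: the energy there lies 55.1 kcal/mol above the minimum at the product end of the path. The calculation gives a reaction energy that comes to -82.7 kcal/mol in electronic energy between the minima at the two ends of the path at B3LYP-D3(BJ)/def2-SVP in the gas phase.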